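Here is the step on the board, and I want you to read it slowly: `C[C:2]#[N+:7][O-:3].C[C:8](C)=[CH2:9]>>C[C:2]1=[N:7][O:3][CH2:9][C:8]1(C)C`. What sits on the reacting atoms? In the nitrile oxide, `C[C:2]#[N+:7][O-:3]`, a methyl group hangs on C2, and C2 is joined by a triple bond to N7. N7 carries a formal positive charge and is bonded to O3, which carries a formal negative charge and has no other neighbour. So you have a chain of three atoms, C2, N7 and O3, with carbon at one end and oxygen at the other.

What about the alkene, `[CH2:9]=[C:8](C)C`? C8 and C9 share a double bond. C8 bears two methyl groups, and C9 is a methylene end with two hydrogens on it.

Now look at the product, `C[C:2]1=[N:7][O:3][CH2:9][C:8]1(C)C`. Walk round its ring and you pass C2, N7, O3, C9 and C8, and then you are back at C2: a ring of five atoms, with no formal charges left. What has to happen to get there? Two bonds form in the same step, C2-C8 and O3-C9. C2-N7 drops to a double bond, and C8-C9 drops to a single bond. In the product, the carbon with two methyl groups stands next to the carbon with one, and the methylene end stands on oxygen. At the saddle point the reacting atoms form a ring of five atoms. How high is that saddle point, then, and what becomes of it in other surroundings?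

Energies are electronic, at B3LYP-D3(BJ)/def2-SVP; the barrier is counted from the complex of the two partners; each number in a solvent rests on single points at the gas-phase geometries and is set against the gas phase; 0.5 kcal/mol or less counts as about the same. For this step the calculation finds a barrier of 19.6 kcal/mol in the gas phase. With the conductor-like model, acetonitrile raises the barrier by 0.8 kcal/mol; toluene raises it by 0.4 kcal/mol: the second counts as about the same as in the gas phase. With SMD, acetonitrile raises the barrier by 0.9 kcal/mol; toluene raises it by 0.9 kcal/mol. For each solvent the two continuum models, the conductor-like one and SMD, give barriers within 0.5 kcal/mol of each other. C2 keeps its methyl group through the step, and C8 keeps both of its methyl groups. Charges are IAO charges. The labelled atoms are C2, N7 and O3 of the nitrile oxide and C8 and C9 of the alkene; at them C2-C8 and O3-C9 form, C2-N7 drops to a double bond and C8-C9 drops to a single bond. Signs aside, the labelled atoms bear 0.27 e less charge at the transition state than at the reactant end of the path. In every 100 steps computed alike whose labelled atoms bear over 0.10 e less charge, signs aside, at the transition state, acetonitrile in the conductor-like model lowers the barrier in 31, raises it in 33 and leaves it about the same in 36: this step belongs to the 33 with the higher barrier; in SMD acetonitrile raises this step's barrier.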